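`Fc1cccc([C:1]#[N+:4][O-:8])c1.C[C:6]#[CH:2]`

Five atoms make up the ring in which the bonds change: C1, N4 and O8 from one partner, C2 and C6 from the other. As drawn, the whole reaction is `Fc1cccc([C:1]#[N+:4][O-:8])c1.C[C:6]#[CH:2]>>C[c:6]1[c:1](-c2cccc(F)c2)[n:4][o:8][cH:2]1`. As drawn, from left to right, this step is a 1,3-dipolar cycloaddition of a nitrile oxide to an alkyne.

The nitrile oxide `[O-:8][N+:4]#[C:1]c1cccc(F)c1` is a chain of three atoms. C1 carries the benzene ring with its fluorine and is drawn with a triple bond to N4. N4 carries a formal plus charge, and O8, at the other end of the chain, carries a formal minus charge. The alkyne `[CH:2]#[C:6]C` has C6 with the methyl group and C2 with one hydrogen, and C6-C2 is drawn as a triple bond.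

Two bonds form, C1-C6 and O8-C2. C1-C6 joins the carbon with the aryl ring to the carbon with the methyl group. O8-C2 joins the oxygen to the carbon with the hydrogen. In the product `C[c:6]1[cH:2][o:8][n:4][c:1]1-c1cccc(F)c1` the atoms run around the ring as C1, N4, O8, C2, C6, with the aryl ring on C1, the methyl group on C6 and the hydrogen on C2.

The setting, unless another is named: electronic energy, B3LYP-D3(BJ)/def2-SVP, the gas phase, with a barrier measured from the complex of the two partners. The bond orders are of Wiberg's kind, in the IAO basis and the charges are IAO charges.

The atoms to watch are C1 and C6, and O8 and C2, the two pairs that end up bonded. At 1% of the stretch of the path in which the bonds change, the electronic energy at B3LYP-D3(BJ)/def2-SVP in the gas phase is 12.3 kcal/mol above the complex of the two partners, with C1-C6 at 2.55 Å (bond order 0.06), O8-C2 at 2.49 Å (0.06).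

Where on this stretch does the transition state lie? 26% of the stretch of the path in which the bonds change lies before the transition state.

How far have the bond changes come there? Judged by how far the bond changes have come at the transition state, 21% on average (under 40% early, over 60% late), the transition state is early; the per cent of the stretch says where it lies on the way, which is another measure.

How high is the climb to it? The calculation finds a barrier of 18.5 kcal/mol at B3LYP-D3(BJ)/def2-SVP in the gas phase, in electronic energy, above the complex of the two partners. Beside it stands a barrier of 20.9 kcal/mol at ωB97M-V/def2-TZVP//B3LYP-D3(BJ)/def2-SVP in the gas phase, in electronic energy, above the complex of the two partners.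

The path has a single stage.

The bonds to look at now are C1-C6 and O8-C2. At 75% of the stretch of the path in which the bonds change, the electronic energy at B3LYP-D3(BJ)/def2-SVP in the gas phase is 27.5 kcal/mol below the complex of the two partners, with C1-C6 at 1.63 Å (bond order 0.98), O8-C2 at 1.78 Å (0.82).

The point at 75% of that stretch is not the path's end: its energy stands 45.5 kcal/mol above the minimum at the product end of the path. For the whole step the calculation gives a -73.0 kcal/mol reaction energy at B3LYP-D3(BJ)/def2-SVP in the gas phase, in electronic energy, between the minima at the two ends of the path.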